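Which bonds have to be made and broken in the step `C[c:6]1[n:4][cH:8][cH:10][n:2][n:3]1.C[C:1](C=O)=[CH2:5]>>C[C@:6]12[N:4]=[CH:8][C@H:10]([N:2]=[N:3]1)[CH2:5][C@@:1]2(C)C=O`, and what sits at the reacting atoms?

As drawn, from left to right, this step is a Diels-Alder reaction of an azine with an alkene.

Two bonds have to be made, C6-C1 and C10-C5, and no bond between two atoms is broken outright. The left side holds two molecules. The azine is a six-membered ring of three nitrogen and three carbon atoms, in which N2 and N3 are neighbours and N4 stands between C6 and C8. C6 bears a methyl group, and C10, bonded to N2 and C8, bears a hydrogen. The alkene has its double bond between C1 and C5: C1 bears a methyl group and a formyl group, and C5 is a methylene end. The new bond C6-C1 joins the two carbons that bear methyl groups, and C10-C5 joins the ring carbon with the hydrogen to the methylene end. The right side holds one molecule, a bicyclic compound with eight ring atoms. Its bridgeheads are C6 and C10, and three bridges of two atoms link them: N3 and N2, N4 and C8, C5 and C1. C1-C5 drops to a single bond. N3-N2 rises to a double bond, and N4-C8 rises to a double bond. In the former azine ring, C6-N3 drops to a single bond, C6-N4 drops to a single bond, N2-C10 drops to a single bond and C8-C10 drops to a single bond.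

The geometries come from B3LYP-D3(BJ)/def2-SVP and stay the same at both levels; the comparison is of electronic energies in the gas phase; reaction energies are differences between the separate, relaxed molecules of the two sides. The reaction energy of this step is -8.3 kcal/mol at B3LYP-D3(BJ)/def2-SVP, -13.0 kcal/mol at ωB97M-V/def2-TZVP: the reaction energy shifts by -4.7 kcal/mol. Among the 586 steps counted for this class, the median shift is -3.8 kcal/mol and eight of ten fall between -5.1 kcal/mol and -2.7 kcal/mol; this step, one of those counted, lies inside that span. For a further step of this class, take 3.8 kcal/mol off the value at B3LYP-D3(BJ)/def2-SVP, and the result estimates that step's reaction energy at ωB97M-V/def2-TZVP, give or take 1.3 kcal/mol, as far as that span reaches from the median; what the margin covers is the shift's spread among the counted steps, not the error of either level. Worked on this step, -8.3 kcal/mol less 3.8 kcal/mol makes -12.1 kcal/mol, against -13.0 kcal/mol at ωB97M-V/def2-TZVP; the two values lie 0.9 kcal/mol apart, inside the margin.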